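`CC(=O)O[c:9]1nc[cH:4][n:8][n:2]1.c1cncc([C:1]#[CH:3])c1`

We have two bonds to make, C9-C1 and C4-C3, and two to break, C9-N2 and N8-C4, and we write the step on the board as `CC(=O)O[c:9]1nc[cH:4][n:8][n:2]1.c1cncc([C:1]#[CH:3])c1>>CC(=O)O[c:9]1nc[cH:4][cH:3][c:1]1-c1cccnc1.[N:8]#[N:2]`. Partner A is `CC(=O)O[c:9]1nc[cH:4][n:8][n:2]1`, which bears N2, C4, N8 and C9, and partner B is `[CH:3]#[C:1]c1cccnc1`, which bears C1 and C3. As drawn, from left to right, this step is a Diels-Alder reaction of a triazine or pyridazine with an alkyne in which dinitrogen leaves in the same kinetic step. From the saddle point the path followed at this level leads down to the aromatic ring and dinitrogen and passes the bicyclic adduct's geometry without stopping at a minimum.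

Let us look at the reacting atoms. The ring of partner A has six atoms, three of them nitrogen. C9 carries the ester oxygen and is bonded to N2 and to the unlabelled ring nitrogen, while C4 carries a hydrogen and is bonded to N8. In partner B, a triple bond joins C1 and C3; C1 carries the pyridine ring and C3 a hydrogen. So the two substituted carbons, C9 and C1, meet each other, and the two hydrogen-bearing carbons, C4 and C3, meet each other. N2 and N8 stay joined and depart as `N#N`. The product ring keeps C9, C4, the unlabelled nitrogen and the carbon next to it, and takes in C1 and C3, six atoms again.

The ends of the two new bonds carry such different groups: do those bonds grow at one pace? Do the ring bonds go along with them? And which partner gives electrons?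

We turn to the optimised saddle point, with C9-C1 at 2.43 Å and C4-C3 at 1.97 Å and C9-N2 at 1.37 Å and N8-C4 at 1.39 Å at the transition state. The two ring bonds begin at a C9-N2 distance of 1.33 Å at the reactant end of the path and an N8-C4 distance of 1.33 Å.

How far has each bond come? By bond order is meant the Wiberg bond order in the IAO basis, by charge the IAO charge, at B3LYP-D3(BJ)/def2-SVP. In those terms, the bond order of C9-C1 at the transition state, 0.22, is smaller than that of C4-C3, 0.46. C9-C1 has covered 17% of the way to its product bond order at the transition state, and C4-C3 has covered 32% of the way to its product bond order. Now the ring bonds that must go: C9-N2 has covered 12% of the way to its product bond order, and N8-C4 has covered 18% of the way to its product bond order. The sequence along the path is the next thing to ask about. Here along the path C9-N2 lags behind C4-C3, and along the path N8-C4 and C9-N2 change together. The four forming and breaking bonds have made 20% of their change in bond order on average at the transition state, and the transition state is early. The path runs in two stages through a single transition state, with no minimum between them.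

Which way does charge move between the partners? Partner B has given up 0.05 e of charge at the transition state, and partner A has taken up 0.05 e of charge at the transition state.

Now we come to the energies. Here the level is ωB97M-V/def2-TZVP//B3LYP-D3(BJ)/def2-SVP in the gas phase, energies are told in free energy (harmonic, 1 M) and a barrier is measured from the complex of the two partners, save where something else is named. What does it cost to bend each partner into shape? The electronic distortion energy of partner A at B3LYP-D3(BJ)/def2-SVP in the gas phase, 22.5 kcal/mol, is larger than that of partner B, 13.1 kcal/mol. Against that cost stands an electronic interaction energy of -18.2 kcal/mol between the two distorted partners at the transition state at B3LYP-D3(BJ)/def2-SVP in the gas phase.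

How high is the climb? The calculation gives a 32.7 kcal/mol barrier above the complex of the two partners, in free energy (harmonic, 1 M) at ωB97M-V/def2-TZVP//B3LYP-D3(BJ)/def2-SVP in the gas phase. And where does the step end? At its close stands a reaction energy of -98.0 kcal/mol between the minima at the two ends of the path, in free energy (harmonic, 1 M) at ωB97M-V/def2-TZVP//B3LYP-D3(BJ)/def2-SVP in the gas phase.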